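I start with what is drawn. The first partner is `CC(=O)/[CH:3]=[N+:8](/C)[O-:6]`. C3 carries one hydrogen and an acetyl group. It is double-bonded to N8, which bears a methyl group and a positive formal charge. O6 sits on N8 with the negative formal charge. The second partner is `C[C:4]#[CH:9]`. C4 carries a methyl group, C9 only a hydrogen, and a triple bond joins them.

Now the product, `CC(=O)[C@@H:3]1[N:8](C)[O:6][CH:9]=[C:4]1C`. Two new bonds are drawn. C3-C4 forms. O6-C9 forms. That closes a five-membered ring. C3-N8 drops to a single bond. C4-C9 is still there in the ring, now drawn double. The methyl-bearing carbon ends up next to the acetyl-bearing carbon, and the oxygen ends up on the carbon with the hydrogen. Both formal charges are gone.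

So I know the step. What I want next is its barrier. How high is it? And counted from where, at which level, in which medium? I fix a convention and commit to it: unless something else is named, an energy here is an electronic energy at ωB97M-V/def2-TZVP on geometries from B3LYP-D3(BJ)/def2-SVP in the gas phase, and a barrier is counted from the separated molecules.

With that fixed, the calculation finds a 13.6 kcal/mol barrier in electronic energy above the separated molecules at ωB97M-V/def2-TZVP//B3LYP-D3(BJ)/def2-SVP in the gas phase.

Next question: what is the starting point of the count? Two partners can meet and form a complex on the way to the saddle point. From that zero I get a 19.4 kcal/mol barrier in electronic energy above the complex of the two partners at ωB97M-V/def2-TZVP//B3LYP-D3(BJ)/def2-SVP in the gas phase. Same saddle point, another number. How far apart do the two zeros lie at the level of the geometries? There, counted from the complex of the two partners the barrier in electronic energy at B3LYP-D3(BJ)/def2-SVP in the gas phase is 7.5 kcal/mol higher than counted from the separated molecules. The depth of the complex is no sharp number here: in a double-zeta basis close partners borrow each other's basis functions, and that lowers both the complex and the transition state by a few kcal/mol against the separated molecules.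

I move on to the level of theory. The geometries stay put and only the energy evaluation changes. Side by side: keeping the structures of the saddle point and of the minima on both sides as B3LYP-D3(BJ)/def2-SVP gave them, the barrier in electronic energy above the separated molecules in the gas phase is 9.5 kcal/mol at B3LYP-D3(BJ)/def2-SVP, 14.0 kcal/mol at B3LYP-D3(BJ)/def2-TZVP, 14.9 kcal/mol at ωB97X-D/6-311+G(d,p) and 13.6 kcal/mol at ωB97M-V/def2-TZVP. I want the shifts spelled out too. For the change of basis alone, set against B3LYP-D3(BJ)/def2-SVP, B3LYP-D3(BJ)/def2-TZVP//B3LYP-D3(BJ)/def2-SVP raises the barrier, counted from the separated molecules, by 4.6 kcal/mol, both in electronic energy in the gas phase. For the other functional, set against B3LYP-D3(BJ)/def2-SVP, ωB97X-D/6-311+G(d,p)//B3LYP-D3(BJ)/def2-SVP raises the barrier, counted from the separated molecules, by 5.4 kcal/mol, both in electronic energy in the gas phase.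

The surroundings are what remains. What does a continuum around the molecules do to the count? I go through the four cases one by one. To begin, going from the gas phase to a conductor-like polarizable continuum model of toluene at B3LYP-D3(BJ)/def2-SVP, in electronic energy, raises the barrier, counted from the separated molecules, by 2.4 kcal/mol. Next, going from the gas phase to the SMD (solvation model based on density) continuum model of toluene at B3LYP-D3(BJ)/def2-SVP, in electronic energy, raises the barrier, counted from the separated molecules, by 2.8 kcal/mol. Then, going from the gas phase to a conductor-like polarizable continuum model of acetonitrile at B3LYP-D3(BJ)/def2-SVP, in electronic energy, raises the barrier, counted from the separated molecules, by 4.3 kcal/mol. And finally, going from the gas phase to the SMD (solvation model based on density) continuum model of acetonitrile at B3LYP-D3(BJ)/def2-SVP, in electronic energy, raises the barrier, counted from the separated molecules, by 4.4 kcal/mol.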